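Student: When bromide takes a methyl group off a sulfonium ion, what does the path between the two ends look like?

Let us begin at the reactant end, with every bond still as drawn. One partner is the bare anion `[Br-]`. The other is the cation `CC[S+:3](C)[CH3:7]`, whose positively charged sulfur S3 carries three carbon groups: an ethyl group and two methyl groups. One of those methyl carbons is C7, and it is the atom that matters. With the labels written in, the whole change is `[Br-:2].CC[S@@+:3](C)[CH3:7]>>[Br:2][CH3:7].CC[S:3]C`.

Reading the two sides against each other, you can see what must happen. Br2-C7 forms, which gives `[CH3:7][Br:2]`. C7-S3 breaks, which leaves the neutral sulfide `CC[S:3]C`. The formal charges of the two partners cancel, and both products are drawn without charge. Nothing else in the skeleton is touched; the ethyl group and the other methyl group stay on S3.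

That leaves the questions the drawing cannot settle. How high is the climb? Where on the path does the transition state lie? Does the path show one stage of bond change or several? And where do the three atoms Br2, C7 and S3 stand at chosen points on the way?

Two conventions come before any number. For the energies: energies are given in electronic energy at B3LYP-D3(BJ)/ma-def2-SVP (with p functions on hydrogen) in a conductor-like polarizable continuum model of acetonitrile, unless something else is named, and a barrier is counted from the complex of the two partners; the geometries were optimised in that medium too. For the bonds: by bond order is meant the Wiberg bond order in the IAO basis.

Now walk along the path from the reactant side, and keep your eye on the two distances at C7. In the calculation, at 23% of the stretch of the path in which the bonds change the electronic energy at B3LYP-D3(BJ)/ma-def2-SVP (with p functions on hydrogen) in a conductor-like polarizable continuum model of acetonitrile is 14.8 kcal/mol above the complex of the two partners, with Br2-C7 at 2.74 Å (bond order 0.16), C7-S3 at 2.12 Å (0.78).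

Next, look for the top. According to the computed path, the transition state lies at 54% of the stretch of the path in which the bonds change. As to its character, judged by how far the bond changes have come, the transition state is central. On the shape of the whole change, along the path the bonds change in one stage.

You may also ask how far along each bond reaches the middle of its own change. For the new bond, Br2-C7 reaches half of its change at 53% of the stretch of the path in which the bonds change. For the old one, C7-S3 reaches half of its change at 47% of that stretch.

Past the top, look again at the same two distances, now on the product side of the path. There, at 74% of the stretch of the path in which the bonds change the electronic energy at B3LYP-D3(BJ)/ma-def2-SVP (with p functions on hydrogen) in a conductor-like polarizable continuum model of acetonitrile is 20.5 kcal/mol above the complex of the two partners, with Br2-C7 at 2.25 Å (bond order 0.75), C7-S3 at 2.65 Å (0.19).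

What remains is your question about the height of the climb. The path's own top corresponds to a barrier in electronic energy above the complex of the two partners at B3LYP-D3(BJ)/ma-def2-SVP (with p functions on hydrogen) in a conductor-like polarizable continuum model of acetonitrile that comes to 23.4 kcal/mol. A second energy evaluation on the same geometries yields a barrier in electronic energy above the complex of the two partners at ωB97M-V/def2-TZVP//B3LYP-D3(BJ)/ma-def2-SVP (with p functions on hydrogen) in a conductor-like polarizable continuum model of acetonitrile that comes to 28.7 kcal/mol.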